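What can be trusted before any calculation? Only the drawing. The ethyl member reacts as `CCc1ccc(-[c:1]2[n:6][s:2][c:4](=O)[o:7]2)o1>>CCc1ccc([C:1]#[N+:6][S-:2])o1.O=[C:4]=[O:7]`. What sits on the reacting atoms themselves? C1 carries a furan ring, C4 carries its carbonyl oxygen, and N6, S2 and O7 carry nothing beyond the ring. C1-O7 breaks and S2-C4 breaks, and carbon dioxide leaves. The furan carbon bonded to C1 is a neighbour of a reacting atom; the varied group sits on the other carbon beside the furan oxygen, further off. In the 3,5-difluorophenyl member, `O=c1oc(-c2ccc(-c3cc(F)cc(F)c3)o2)ns1`, that carbon carries the aryl ring in place of the ethyl group.

What could the structures alone suggest? The forecaster reasoned that a donor on the furan should feed density toward C1 and lower the barrier a little. It expected an acceptor to raise the barrier a little. The forecaster judged the ethyl group a weak donor. It expected the 3,5-difluorophenyl group to pull density away from C1 through the furan. That group's extended conjugation should also spread the developing charge separation and partly cancel the pull. The forecaster reasoned that both influences would be strongly attenuated at such a distance from the breaking bonds. It expected the two barriers to lie very close together, with the ethyl member marginally lower, and it also guessed a figure for the gap.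

The level is ωB97M-V/def2-TZVP//B3LYP-D3(BJ)/def2-SVP in the gas phase and the energies are given in electronic energy, unless something else is named; a barrier is counted from the reactant at its lowest located minimum. The blind forecast that the two barriers would come out about the same does not hold: the barrier in electronic energy above the reactant at its lowest located minimum at ωB97M-V/def2-TZVP//B3LYP-D3(BJ)/def2-SVP in the gas phase for the ethyl member, 42.5 kcal/mol, is lower than that for the 3,5-difluorophenyl member, 43.9 kcal/mol. How far apart do the two members stand, in one number? The barrier in electronic energy above the reactant at its lowest located minimum at ωB97M-V/def2-TZVP//B3LYP-D3(BJ)/def2-SVP in the gas phase of the ethyl member lies 1.4 kcal/mol below that of the 3,5-difluorophenyl member. On the size of that gap, the blind forecast of 0.5 kcal/mol for the gap between the two barriers in electronic energy above the reactant at its lowest located minimum at ωB97M-V/def2-TZVP//B3LYP-D3(BJ)/def2-SVP in the gas phase came out 0.9 kcal/mol too small.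

What has to be known next is how each bond stands at each transition state. The bond orders are of Wiberg's kind, in the IAO basis and the charges are IAO charges, at B3LYP-D3(BJ)/def2-SVP. The furan stands on C1. The bond to ask about next is C1-O7. At the transition state of the ethyl member, C1-O7 is further along than S2-C4. Turning to the 3,5-difluorophenyl member, C1-O7 is further along than S2-C4 at the transition state of the 3,5-difluorophenyl member. How far has each bond come, and what do the reacting atoms carry, member against member? The two members are about the same in the share of its change in bond order that C1-O7 has made, the share of its change in bond order that S2-C4 has made, the charge on C1, the charge on S2, the charge on C4 and the charge on O7, all at the transition state. Where on the path do the saddle points stand? The transition state is late in both members. And where does the step end? The reaction energy in electronic energy between the separate, relaxed molecules of the two sides at ωB97M-V/def2-TZVP//B3LYP-D3(BJ)/def2-SVP in the gas phase for the 3,5-difluorophenyl member, 22.2 kcal/mol, and that for the ethyl member, 21.6 kcal/mol, are about the same. One question remains: what does the geometry's own level give for the two barriers? The barrier in electronic energy above the reactant at its lowest located minimum at B3LYP-D3(BJ)/def2-SVP in the gas phase for the 3,5-difluorophenyl member, 35.4 kcal/mol, and that for the ethyl member, 34.7 kcal/mol, are about the same.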